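`CC(C)(C)OC(=O)[C@@:3]1(C)[CH2:8][C:2](=O)[O:6]1`

Note to self, bonds for this one: C8-C2 breaks, C3-O6 breaks, C8-C3 rises to a double bond, and O6-C2 rises to a double bond. The whole step as drawn is `CC(C)(C)OC(=O)[C@@:3]1(C)[CH2:8][C:2](=O)[O:6]1>>CC(C)(C)OC(=O)[C:3](C)=[CH2:8].O=[C:2]=[O:6]`.

Now the reactant, `CC(C)(C)OC(=O)[C@@:3]1(C)[CH2:8][C:2](=O)[O:6]1`. It is one molecule with a four-membered ring of three carbons and one oxygen, and one of the ring carbons is a carbonyl carbon. Going round the ring by labels: C3 is joined to C8, C8 is joined to C2, C2 is joined to O6, and O6 is joined back to C3. C2 is the carbonyl carbon, and its doubly bonded oxygen lies outside the ring and carries no label. C8 is a methylene carbon, with two hydrogens and its two ring neighbours. C3 is the quaternary carbon and the stereocentre as drawn. Besides its two ring neighbours it carries a methyl group and a tert-butyl ester group, attached through the ester's carbonyl carbon. The tert-butyl group is on the ester's single-bonded oxygen.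

Two molecules come out of the one, and the four-membered ring is gone. The first is `O=[C:2]=[O:6]`, carbon dioxide, built from C2, O6 and the unlabelled carbonyl oxygen. The second is `[CH2:8]=[C:3](C)C(=O)OC(C)(C)C`, an alkene that carries an ester group. Its two alkene carbons are C3 and C8. C8 ends up as a terminal methylene end and keeps its two hydrogens. C3 keeps the methyl group and the tert-butyl ester group, and the stereocentre at C3 is gone. The ester group comes through intact, with its carbonyl and its tert-butyl group as they were in the reactant.

As drawn, this reaction is a loss of carbon dioxide from a beta-lactone ([2+2] cycloreversion to an alkene); a card of that class is counted over 30 such reactions that we have computed ourselves, each with a path that joins its two ends; all of them start from a 4,4-disubstituted beta-lactone, and vary in the group on the ring carbon of the beta-lactone that bears the ring oxygen and a methyl group. Energies are electronic energies at ωB97M-V/def2-TZVP//B3LYP-D3(BJ)/def2-SVP in the gas phase; a barrier counts from the minimum at the reactant end of the path. On the card the middle eight tenths of the barriers run from 36.6 kcal/mol to 41.0 kcal/mol, around a median of 38.9 kcal/mol. How far such an estimate carries, the members show: left out in turn and given the median of the others, they are missed by 1.5 kcal/mol on the mean; for 70% of them the estimate lies within two kcal/mol. Left out in its turn, this reaction is given 38.9 kcal/mol. Calculated, the barrier is 41.0 kcal/mol. Against the card's middle eight tenths this barrier lies at the span's upper edge. At 2.1 kcal/mol too low, the estimate's miss is larger than the card's mean error of 1.5 kcal/mol. At the saddle point, for C8-C2 eight of ten of the card's reactions have 1.69 Å to 1.76 Å, the card estimates 1.73 Å, and the calculation gives 1.76 Å; for C3-O6 eight of ten of the card's reactions have 2.18 Å to 2.29 Å, the card estimates 2.23 Å, and the calculation gives 2.18 Å. Judged by how far the bond changes have come, the transition state is central.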